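Start with the two molecules as drawn. In `C[N+:4](C)([CH2:2][CH3:6])[CH-:7][c:9]1cccnc1` the carbon C7 carries a formal negative charge, sits directly on the positively charged N4 and bears a 3-pyridyl ring. In `C[N+:4](C)([CH2:2][CH3:6])[CH-:7]C#N` the same carbon bears a cyano group. Everything else matches: N4 holds two methyl groups and an ethyl group, with C2 on the nitrogen and H6 on C6.

The 3-pyridyl member runs as `C[N+:4](C)([CH2:2][CH3:6])[CH-:7][c:9]1cccnc1>>[CH2:6]=[CH2:2].C[N:4](C)[CH2:7][c:9]1cccnc1`. H6-C7 forms, H6-C6 breaks and C2-N4 breaks, while C6-C2 rises to a double bond; ethylene leaves and a neutral amine stays behind. The cyano member is drawn the same way. The one change therefore sits on C7, an atom that gains a bond.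

The forecaster reasoned that C7 would act as an internal base and pull H6 off C6. The forecaster expected the cyano group to draw the charge of C7 strongly into the nitrile and to leave a weak base. It reasoned that the 3-pyridyl ring would give only ordinary benzylic stabilisation, since its nitrogen would stand out of direct conjugation with C7. The forecaster argued that charge stabilised in the reactant would have to be given up as H6 arrived on C7. The forecaster concluded that the 3-pyridyl member would have the lower barrier, with a gap that would reflect the difference in stabilisation between a nitrile and a pyridyl ring.

What follows is electronic energy at ωB97M-V/def2-TZVP on geometries from B3LYP-D3(BJ)/def2-SVP in the gas phase wherever nothing else is named, with each barrier counted from the reactant at its lowest located minimum. On the order of the two barriers, the blind forecast that the 3-pyridyl member would have the lower barrier holds: the barrier in electronic energy above the reactant at its lowest located minimum at ωB97M-V/def2-TZVP//B3LYP-D3(BJ)/def2-SVP in the gas phase for the 3-pyridyl member, 18.9 kcal/mol, is lower than that for the cyano member, 26.0 kcal/mol. The blind forecast of 5.0 kcal/mol for the gap by which the 3-pyridyl member would lie below the other, both barriers taken in electronic energy above the reactant at its lowest located minimum at ωB97M-V/def2-TZVP//B3LYP-D3(BJ)/def2-SVP in the gas phase, came out 2.1 kcal/mol too small. From one member to the other, the barrier in electronic energy above the reactant at its lowest located minimum at ωB97M-V/def2-TZVP//B3LYP-D3(BJ)/def2-SVP in the gas phase of the 3-pyridyl member lies 7.1 kcal/mol below that of the cyano member.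

Now the transition states, where the bond orders are of Wiberg's kind, in the IAO basis, at B3LYP-D3(BJ)/def2-SVP. The bonds to ask about next are H6-C7 and H6-C6, the two that carry H6 across. At the transition state of the 3-pyridyl member, H6-C6 and H6-C7 are about equally far along, and at the transition state of the cyano member, H6-C6 and H6-C7 are about equally far along.

The remaining drawn bond is C2-N4. At the transition state of the 3-pyridyl member, H6-C7 is less advanced than C2-N4, and C2-N4 is further along than H6-C6 at the transition state of the 3-pyridyl member. In the other member, C2-N4 is further along than H6-C7 at the transition state of the cyano member, and C2-N4 is further along than H6-C6 at the transition state of the cyano member.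

Bond by bond, the two members are about the same in the mean share of their change in bond order that the three forming and breaking bonds have made, the share of its change in bond order that H6-C7 has made, the share of its change in bond order that H6-C6 has made and the share of its change in bond order that C2-N4 has made, all at the transition state. On the position along the path, the transition state is central in both members. As for how evenly the bonds change, the synchronicity at the transition state of the 3-pyridyl member, 0.70, is smaller than that at the transition state of the cyano member, 0.77.

At the end of the step, the reaction energy in electronic energy between the separate, relaxed molecules of the two sides at ωB97M-V/def2-TZVP//B3LYP-D3(BJ)/def2-SVP in the gas phase for the 3-pyridyl member, -28.2 kcal/mol, is lower than that for the cyano member, -14.8 kcal/mol. Back on the geometries' own functional, the barrier in electronic energy above the reactant at its lowest located minimum at B3LYP-D3(BJ)/def2-SVP in the gas phase for the 3-pyridyl member, 9.7 kcal/mol, is lower than that for the cyano member, 15.5 kcal/mol.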